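Two bonds have to be made in `C1C[N+:8]([O-:2])=[CH:7]C1.FC(F)(F)[C:5]#[N:9]>>FC(F)(F)[C:5]1=[N:9][C@@H:7]2CCC[N:8]2[O:2]1`: C7-N9 and O2-C5. As drawn, from left to right, this step is a 1,3-dipolar cycloaddition of a nitrone to a nitrile.

In the nitrone `C1C[N+:8]([O-:2])=[CH:7]C1`, a five-membered ring holds N8, C7 and three methylene carbons. N8 carries the formal positive charge, O2 is bonded to N8 and carries the formal negative charge, and C7-N8 is drawn as a double bond. The nitrile `FC(F)(F)[C:5]#[N:9]` has the trifluoromethyl group on C5, and C5 is joined to N9 by a triple bond. O2 and C7 are the two outer atoms of the unit O2, N8, C7; C5 and N9 are the two atoms of the triple bond. Each new bond joins an outer atom of the one unit to an atom of the other.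

In `FC(F)(F)[C:5]1=[N:9][C@@H:7]2CCC[N:8]2[O:2]1`, a new five-membered ring runs through C5, N9, C7, N8 and O2, and it shares C7-N8 with the old ring. C7 carries one hydrogen and is drawn as a stereocentre. C7-N8 drops to a single bond. N9-C5 is drawn double in the new ring, with the trifluoromethyl group still on C5. O2-N8 is drawn as a single bond on both sides. The drawn product carries no formal charges, and no bond is drawn as breaking.

To follow the step along its path, one convention comes in here: energies are given in electronic energy at B3LYP-D3(BJ)/def2-SVP in the gas phase, unless something else is named, and a barrier is counted from the complex of the two partners. Likewise, the bond orders are of Wiberg's kind, in the IAO basis.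

In the calculation, for the pairs C7-N9 and O2-C5, at 24% of the stretch of the path in which the bonds change the electronic energy at B3LYP-D3(BJ)/def2-SVP in the gas phase is 6.1 kcal/mol above the complex of the two partners, with C7-N9 at 2.42 Å (bond order 0.12), O2-C5 at 2.06 Å (0.23).

Where does the transition state lie? The transition state lies at 49% of the stretch of the path in which the bonds change.

How high is it? The calculation gives a barrier in electronic energy above the complex of the two partners at B3LYP-D3(BJ)/def2-SVP in the gas phase that comes to 10.1 kcal/mol. Beside that figure stands a barrier in electronic energy above the complex of the two partners at ωB97M-V/def2-TZVP//B3LYP-D3(BJ)/def2-SVP in the gas phase that comes to 10.2 kcal/mol.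

How far have the bond changes come at that saddle point? Judged by how far the bond changes have come at the transition state, 38% on average (under 40% early, over 60% late), the transition state is early; the per cent of the stretch says where it lies on the way, which is another measure. Along the path the bonds change in one stage.

Back to the pairs C7-N9 and O2-C5, where the computed path continues: at 74% of the stretch of the path in which the bonds change the electronic energy at B3LYP-D3(BJ)/def2-SVP in the gas phase is 1.4 kcal/mol above the complex of the two partners, with C7-N9 at 1.89 Å (bond order 0.67), O2-C5 at 1.48 Å (0.87). The point at 74% of that stretch is not the path's end: its energy stands 24.0 kcal/mol above the minimum at the product end of the path. The step as drawn has a -22.6 kcal/mol reaction energy in electronic energy between the minima at the two ends of the path at B3LYP-D3(BJ)/def2-SVP in the gas phase.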